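`C/[CH:1]=[CH:9]/[CH:5]=[CH2:6].O=C/[CH:2]=[CH:7]/C(F)(F)F`

Question: what does exchanging the methyl group on C1 of the diene for a methoxy group do to the barrier and the transition state of this exo cycloaddition?

As drawn, the diene `[CH2:6]=[CH:5]/[CH:9]=[CH:1]/C` carries its methyl group on C1, and the diene `[CH2:6]=[CH:5]/[CH:9]=[CH:1]/OC` carries a methoxy group on that same carbon. Both react with `O=C/[CH:2]=[CH:7]/C(F)(F)F`, which has an aldehyde group on C2 and a trifluoromethyl group on C7. Two bonds form, C1-C2 and C6-C7, and they close the six-membered ring of the product. In that ring C5-C9 rises to a double bond, and C1-C9, C5-C6 and C7-C2 drop to single bonds. The group that varies thus sits directly on an atom that gains a bond.

From these structures one would expect the aldehyde and trifluoromethyl groups to make the alkene strongly electron-poor. The forecaster reasoned that the barrier would then depend on how electron-rich the diene was at its reacting ends. The forecaster argued that the oxygen of the methoxy group should push electron density into the diene. It judged that a methyl group would donate only weakly. The forecaster concluded that electronics would dominate the comparison. The forecaster expected the methoxy member to have the lower barrier, and it guessed a definite size for the gap.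

Barriers are counted from the separated molecules; unless something else is named they are given in electronic energy, in the gas phase, at ωB97M-V/def2-TZVP//B3LYP-D3(BJ)/def2-SVP. The blind forecast that the methoxy member would have the lower barrier holds: the barrier in electronic energy above the separated molecules at ωB97M-V/def2-TZVP//B3LYP-D3(BJ)/def2-SVP in the gas phase for the methoxy member, 12.1 kcal/mol, is lower than that for the methyl member, 13.5 kcal/mol. On the size of the difference, the blind forecast of 4.0 kcal/mol for the gap by which the methoxy member would lie below the other, both barriers taken in electronic energy above the separated molecules at ωB97M-V/def2-TZVP//B3LYP-D3(BJ)/def2-SVP in the gas phase, came out 2.6 kcal/mol too large. As the effect of the exchange on C1, the calculation finds that the barrier in electronic energy above the separated molecules at ωB97M-V/def2-TZVP//B3LYP-D3(BJ)/def2-SVP in the gas phase of the methoxy member lies 1.4 kcal/mol below that of the methyl member.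

Now the two transition states. The charges are IAO charges and the bond orders are of Wiberg's kind, in the IAO basis, at B3LYP-D3(BJ)/def2-SVP. The bond to ask about next is C1-C2, which ends on the carbon bearing the group that varies. C1-C2 stands at 21% of its change in bond order at the transition state of the methyl member, and C1-C2 stands at 16% of its change in bond order at the transition state of the methoxy member. The other new bond is C6-C7, and there the two members are about the same in the share of its change in bond order that C6-C7 has made, the charge on C6 and the charge on C7, all at the transition state. Within each member the two new bonds compare as follows: at the transition state of the methyl member, C1-C2 is less advanced than C6-C7, and at the transition state of the methoxy member, C6-C7 is further along than C1-C2. As for the position on the path, the transition state is early in both members.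

The charges come next, starting from the carbon that carries the group: the charge on C1 at the transition state of the methoxy member, 0.11 e, is more positive than that at the transition state of the methyl member, -0.07 e. At the other end of the new bond the calculation places C2 with a charge of -0.22 e at the transition state of the methyl member, and beside it C2 with a charge of -0.24 e at the transition state of the methoxy member.

At the end of the step, the reaction energy in electronic energy between the separate, relaxed molecules of the two sides at ωB97M-V/def2-TZVP//B3LYP-D3(BJ)/def2-SVP in the gas phase for the methoxy member, -43.5 kcal/mol, is higher than that for the methyl member, -47.0 kcal/mol. For the method used for the geometries, the barrier in electronic energy above the separated molecules at B3LYP-D3(BJ)/def2-SVP in the gas phase for the methoxy member, 3.7 kcal/mol, is lower than that for the methyl member, 5.6 kcal/mol.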